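Two bonds have to be made in `O=[C:2]=[CH:5]F.C1C[CH:9]=[CH:7]O1>>O=[C:2]1[C@H:5](F)[C@H:9]2CCO[C@@H:7]12`: C5-C9 forms and C2-C7 forms. No bond breaks outright. C5-C2 drops to a single bond, and C7-C9 drops to a single bond.

The first partner, `O=[C:2]=[CH:5]F`, is fluoroketene, a three-atom chain of oxygen, C2 and C5. C2 stands in the middle of that chain, with a double bond to the oxygen and a double bond to C5. C5 carries the fluorine and one hydrogen. The second partner, `[CH:9]1=[CH:7]OCC1`, is a dihydrofuran, a five-membered ring of one oxygen and four carbons. C7 is the ring carbon bonded to the oxygen. C9 is its doubly bonded neighbour, and it is attached to one of the two methylene groups, which lead back round the ring to the oxygen. C7 and C9 each carry one hydrogen.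

The new connections can now be traced atom by atom. The fluorine-bearing carbon C5 joins C9, the alkene carbon that has no oxygen on it. The central ketene carbon C2 joins C7, the alkene carbon that bears the ring oxygen. Around the new ring the sequence runs C2, C5, C9, C7 and back to C2, so a four-membered ring closes. In `O=[C:2]1[C@H:5](F)[C@H:9]2CCO[C@@H:7]12` that ring shares the C7-C9 edge with the original five-membered ring, which gives a fused bicyclic cyclobutanone. C2 remains a carbonyl carbon, while C5, C7 and C9 are stereocentres as drawn, each with one hydrogen. Every atom of both partners appears in the product, so nothing is lost along the way.

What remains to be asked is how high the barrier of this step stands.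

No structure was relaxed in a solvent: each number there rests on single points at the gas-phase geometries and is set against the gas phase; energies are electronic, at B3LYP-D3(BJ)/def2-SVP, the barrier counted from the complex of the two partners; 0.5 kcal/mol or less counts as about the same. The calculation gives a barrier of 17.5 kcal/mol in the gas phase. In acetonitrile the conductor-like model lowers the barrier by 5.5 kcal/mol and SMD lowers it by 6.0 kcal/mol. In toluene the conductor-like model lowers the barrier by 2.9 kcal/mol and SMD lowers it by 2.9 kcal/mol. Of the two solvents in the conductor-like model, acetonitrile gives the lower barrier, by 2.6 kcal/mol. Charges are IAO charges. The labelled atoms are, as drawn, the ketene carbons C2 and C5 and the ring carbons C7 and C9; at them C5-C9 and C2-C7 form, and C5-C2 and C7-C9 drop to single bonds. At the transition state the labelled atoms bear 0.26 e less charge, signs aside, than at the reactant end of the path. Of every 100 steps computed alike whose labelled atoms bear over 0.10 e less charge, signs aside, at the transition state, acetonitrile in the conductor-like model lowers the barrier in 31, leaves it about the same in 36 and raises it in 33: this step is one of the 31 with the lower barrier; in SMD acetonitrile lowers this step's barrier.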